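A: Start with the neighbours of the amide nitrogen. In `c1cc(ccc1OC[C@H:4]1[N:1]([C:6](=[O:2])[c:3]2cccc(c2)Cl)[CH2:5]Cc2nc(sc12)C)OC`, case A, N1 holds C4, a ring carbon that bears a methoxyphenoxymethyl arm and a bond into a methylthiazole, and C5, a plain ring methylene.

B: In `C1(CNC(=O)c2c[nH]c3c(ncc(c32)OC)-n2nc(nc2)C)[CH2:9][N:7]([C:8](=[O:12])[c:11]2cccc[cH:10]2)[CH2:13]1`, case B, N7 holds C13 and C9, the methylene carbons of an azetidine ring, and the far ring carbon carries a side chain that runs through a second amide to an azaindole core.

A: Each shows a rotation around the bond from carbon to nitrogen in a tertiary amide.

B: Both nitrogens sit inside a ring, and both carbonyl carbons carry an aryl group: a phenyl with chlorine at the meta position on C6, a bare phenyl on C8.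

A: The differences lie in the ring and its neighbours. Case A has a tetrahydropyridine fused to the thiazole, with C4 branched and C5 unbranched, while case B has the azetidine, with a methylene on each side of the nitrogen.

B: Energies and coordinates stem from a neural network potential, OrbMol v2.

A: Which neighbours hold the side of O2 as the amide turns?

B: The side of O2 of case A is held by C4 in the form it leaves and by C5 in the form it reaches. At the saddle point C6-N1 of case A comes to 1.44 Å; it is 1.38 Å in the form it leaves and 1.39 Å in the form it reaches. The group joined through C6-C3 of case A turns as well.

A: What does that turn cost?

B: Numbers mean gas-phase electronic energy, measured from the starting minimum. The passage takes a barrier of 5.2 kcal/mol for case A.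

A: A single starting conformer stands behind each barrier.

B: Counted from the start, the final form of case A is 3.6 kcal/mol higher.

A: The potential was trained to match ωB97M-V/def2-TZVPD.

B: Now the azetidine. Which carbons hold the side of O12?

A: The side of O12 of case B is held by C13 in the form it leaves and by C9 in the form it reaches. C13 and C9 of case B are alike in the drawing, so any gap between the ends comes from the shape of the rest.

B: How do the torsions run around the axis?

A: The torsion O12-C8-N7-C13 of case B is about -20° in the form it leaves, 50° in the transition structure and about 140° in the form it reaches. The dihedral angle O12-C8-N7-C9 of case B is about -145° in the form it leaves, -52° in the transition structure and about 15° in the form it reaches. At the saddle point C13 and C9 of case B straddle the carbonyl plane and lean toward O12.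

B: And at the nitrogen itself?

A: The angle sum at N7 of case B goes from 343° in the form it leaves to about 320° at the transition state and to 342° in the form it reaches. At the saddle point C8-N7 of case B comes to 1.43 Å; it is 1.36 Å in the form it leaves and 1.36 Å in the form it reaches.

B: What of the phenyl ring on C8?

A: C8-C11 of case B turns as well on the way. The departure from flat about C8-C11 of case B is about 30° in the form it leaves, about 0° at the saddle and about 25° in the form it reaches. At the transition state C8-C11 of case B comes to 1.49 Å; it is 1.50 Å in the form it leaves and 1.50 Å in the form it reaches.

B: And the cost for the azetidine amide?

A: This turn requires a climb of 14.6 kcal/mol to the saddle point for case B.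

B: One saddle point was computed per molecule, and more may exist.

A: The end of case B lies at 0.1 kcal/mol against the start, which counts as level.

B: Case A passes over a barrier 9.4 kcal/mol lower than that of case B.

A: Set the drawings side by side again: an azetidine with its methylenes against a fused tetrahydropyridine with a branched C4, and a phenyl against a chlorophenyl.

B: These are different molecules, so a gap in barrier need not come from the axis alone.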